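`CC(=O)O[C:6]1=[CH:8][C:7](=[O:3])[C:2](=[O:5])[O:1]1`

The acetyloxy group on C6 and the ring carbonyl groups at C2 and C7 stand at or next to the reacting atoms of `CC(=O)O[C:6]1=[CH:8][C:7](=[O:3])[C:2](=[O:5])[O:1]1>>CC(=O)O[C:6]([CH:8]=[C:7]=[O:3])=[O:1].[C-:2]#[O+:5]`. As drawn, from left to right, this step is a loss of carbon monoxide from a furan-2,3-dione to an alpha-oxoketene. The reactant `CC(=O)O[C:6]1=[CH:8][C:7](=[O:3])[C:2](=[O:5])[O:1]1` is a five-membered ring with one ring oxygen, two adjacent carbonyl groups and one carbon-carbon double bond. In it, C2 is bonded to the ring oxygen O1, to the carbonyl oxygen O5 and to C7. C7 bears the carbonyl oxygen O3 and is joined to C8, the one ring carbon with a hydrogen. C8 is doubly bonded to C6, and C6 links O1 with the acetyloxy group. The product side has two molecules. One is the open-chain `CC(=O)O[C:6](=[O:1])[CH:8]=[C:7]=[O:3]`, in which C6 is a carbonyl carbon with O1 as its oxygen, and C8, C7 and O3 make up the ketene unit. The other is carbon monoxide, `[C-:2]#[O+:5]`, made up of C2 and O5 alone. Two bonds break: O1-C2 and C2-C7. No atoms that stand apart in the reactant are bonded to each other in the products. O1-C6 rises to a double bond, C7-C8 rises to a double bond, C8-C6 drops to a single bond, and C2-O5 rises to a triple bond. Each reaction energy is taken between the separate, relaxed molecules of the two sides; both levels are run on one set of geometries, from B3LYP-D3(BJ)/def2-SVP; the energies are electronic, in the gas phase. The reaction energy of this step is 12.5 kcal/mol at B3LYP-D3(BJ)/def2-SVP, 5.4 kcal/mol at ωB97M-V/def2-TZVP: a shift of -7.1 kcal/mol. Among the 350 steps counted for this class, the shift has a median of -8.0 kcal/mol, eight of ten from -8.7 kcal/mol to -6.3 kcal/mol; among those counted, this step lies inside that span. Given a further step of the class, the class's rule gives that step's reaction energy at ωB97M-V/def2-TZVP as the one at B3LYP-D3(BJ)/def2-SVP less 8.0 kcal/mol, allowing 1.7 kcal/mol, that span's farthest reach from its median; the margin tells how well the one level can stand in for the other in this class, not how accurate either is. This step by the rule: 12.5 kcal/mol less 8.0 kcal/mol comes to 4.5 kcal/mol, against 5.4 kcal/mol at ωB97M-V/def2-TZVP; the difference, 0.9 kcal/mol, is inside the margin.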